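Look at the groups around the reacting atoms in this reaction: `C/[N+:8]([CH2-:4])=[CH:1]\C#N.C[C:9]#[C:7]C#N>>C[N:8]1[CH2:4][C:7](C#N)=[C:9](C)[C@@H:1]1C#N`. C1 carries a cyano group and one hydrogen. N8 carries a methyl group. C4 is a methylene end with its two hydrogens, bonded to N8. On the other molecule, C7 carries a cyano group and C9 carries a methyl group. You therefore have one cyano group and one methyl group on each of the two molecules.

The step drawn here, read from left to right, is a 1,3-dipolar cycloaddition of an azomethine ylide to an alkyne.

Which molecule is which? The azomethine ylide is `[CH2-:4]/[N+:8](C)=[CH:1]/C#N`. Its reacting chain runs through three atoms, C4, N8 and C1, with N8 bonded to both ends, a formal positive charge on N8 and a formal negative charge on C4. The alkyne is `C[C:9]#[C:7]C#N`, and its triple bond joins C9 and C7. The product is `CC1=C(C#N)CN(C)[C@H]1C#N`.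

What has to happen to get from the left side to the right? Take the ends of the chain in turn. C1 must bond to C9, and C4 must bond to C7. So C1-C9 forms and C4-C7 forms, and these are the two new carbon-carbon bonds of the step. In the same step, C9-C7 drops from a triple bond to a double bond, and N8-C1 drops from a double bond to a single bond. No bond is drawn as breaking, and the two formal charges of the ylide are gone from the product as drawn.

Now count round the product. It holds a five-membered ring with one nitrogen in it. Where have the groups ended up? Walk round the ring from the nitrogen. N8 still carries its methyl group. C4 is now the ring's methylene carbon, and it is bonded to C7, which still carries its cyano group. C7 is joined by the ring's double bond to C9, which still carries its methyl group. C9 is bonded to C1, which still carries its cyano group and its hydrogen and closes the ring back to N8. As drawn, C1 is a stereocentre in the product.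

How far have the two new bonds come at the saddle point, and where does this step stand among its like?

At B3LYP-D3(BJ)/def2-SVP in the gas phase: electronic energies, counted from the complex of the two partners; a bond's progress is the share made of its change in Wiberg bond order between the path's two ends. The barrier comes to 7.3 kcal/mol, the reaction energy to -56.3 kcal/mol. At the saddle point C1-C9 measures 2.36 Å (bond order 0.25) and C4-C7 measures 2.45 Å (bond order 0.20). On the mean the two forming bonds have come 23% of their way at the saddle point; the 123 steps of its class computed alike show a median of 21%, eight of ten between 15% and 23%: this step lies at the upper edge of that span. Cut in two at their median reaction energy, -67.2 kcal/mol, these steps part so: the more downhill half has its saddle points at a median of 19%, the other half at 22%: in this class the bonds have come less far at the saddle points of the more downhill steps; this step is of the less downhill half. The 87 classes computed alike, cut in three by their median reaction energies: in the most downhill third (-107.9 kcal/mol to -31.5 kcal/mol) the classes' saddle points lie at a median of 27%, in the middle third at 39%, in the third at the uphill end (-9.5 kcal/mol to +39.7 kcal/mol) at 51%; this step's class, at -67.2 kcal/mol, is of the first third; for related steps textbooks know this direction, the more downhill the earlier the saddle point, as the Hammond postulate.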